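`C[N:5]=[N+:4]=[N-:6].Fc1ccccc1C[C:1]#[CH:3]`

Exam question: for the azide and the alkyne below, which bonds change, where does the transition state lie, how high is the barrier, and do the new bonds change together or one after the other?

The azide carries a methyl group on N5, the end nitrogen of its chain of three; N4, the middle nitrogen, bears the formal positive charge and N6, the other end, the formal negative charge. The alkyne has a hydrogen on C3, and on C1 it has a methylene group, which leads to a benzene ring with a fluorine on the ring carbon next to the point of attachment. Drawn from left to right, the reaction is `C[N:5]=[N+:4]=[N-:6].Fc1ccccc1C[C:1]#[CH:3]>>C[n:5]1[n:4][n:6][c:1](Cc2ccccc2F)[cH:3]1`. As drawn, from left to right, this step is a 1,3-dipolar cycloaddition of an azide to an alkyne.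

The drawn product holds a five-membered ring of three nitrogens and two carbons. Two bonds form, N5-C3 and N6-C1. The methyl group stays on N5, the methylene group stays on C1 and the hydrogen stays on C3. N4 stands between N5 and N6 in the ring, and C1 is bonded to C3 and N6.

Two conventions come in now. In what comes next, barriers are counted from the complex of the two partners; unless something else is named they are given in electronic energy, in the gas phase, at B3LYP-D3(BJ)/def2-SVP. Also, by bond order is meant the Wiberg bond order in the IAO basis.

The two atom pairs to look at along the path are N5 with C3 and N6 with C1. For these two pairs, at 31% of the stretch of the path in which the bonds change the electronic energy at B3LYP-D3(BJ)/def2-SVP in the gas phase is 19.0 kcal/mol above the complex of the two partners, with N5-C3 at 2.17 Å (bond order 0.29), N6-C1 at 2.20 Å (0.29). Where does the transition state lie? Early or late is judged here by the bond orders: on average the two forming bonds have come 22% of their way at the transition state (early under 40%, late over 60%), which makes it early; the place on the way, in per cent of the stretch, is a second measure. On the second measure, 31% of the stretch of the path in which the bonds change lies before the transition state.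

How high is the climb to that saddle point? The calculation gives a 19.0 kcal/mol barrier at B3LYP-D3(BJ)/def2-SVP in the gas phase, in electronic energy, above the complex of the two partners. The same climb comes out as a 23.3 kcal/mol barrier at ωB97M-V/def2-TZVP//B3LYP-D3(BJ)/def2-SVP in the gas phase, in electronic energy, above the complex of the two partners.

Which of the two new bonds has come further at the transition state? At the transition state, N5-C3 and N6-C1 are about equally far along. Do N5-C3 and N6-C1 change together or one after the other? In the calculation, along the path N5-C3 and N6-C1 change together. Along the path the bonds change in one stage.

Next, the atoms to look at are once more N5, C3, N6 and C1. For the same pairs, at 98% of the stretch of the path in which the bonds change the electronic energy at B3LYP-D3(BJ)/def2-SVP in the gas phase is 50.1 kcal/mol below the complex of the two partners, with N5-C3 at 1.44 Å (bond order 1.19), N6-C1 at 1.42 Å (1.25). The path goes on beyond the point at 98% of that stretch: the energy there is still 21.4 kcal/mol above the minimum at the product end of the path. The calculation finds a -71.5 kcal/mol reaction energy at B3LYP-D3(BJ)/def2-SVP in the gas phase, in electronic energy, between the minima at the two ends of the path.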